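`Fc1ccccc1C[S@@H+:6][SiH2-:7]`

Bonds to track: Si7-H6 and S6-H6, in `Fc1ccccc1C[S@@H+:6][SiH2-:7]>>Fc1ccccc1C[S:6][SiH3:7]`. As drawn, from left to right, this step is a shift of a hydrogen from sulfur to silicon in the Lewis adduct of a silylene with a single thiol molecule, the second half of the insertion into the S-H bond, computed in the gas phase.

Si7-H6 forms and S6-H6 breaks, one new bond and one lost, with H6 the only atom that changes partner. In the reactant S6 is three-coordinate and carries the formal plus charge; its partners are H6, Si7 and a methylene carbon. That sulfur is drawn with a defined configuration, its three partners all different. Si7 carries the formal minus charge and holds two hydrogens beyond S6. The methylene carbon joins S6 to a benzene ring, and fluorine stands on the ring carbon next to the one bearing the methylene group. In the product both formal charges are gone. S6 is two-coordinate, between the methylene carbon and Si7, with no hydrogen on it and no stereo mark. Si7 holds three hydrogens, the former H6 among them, and S6 as its fourth partner.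

A barrier is counted from the reactant at its lowest located minimum; the structures are the gas-phase ones throughout, and a solvent model is laid on them in single-point calculations; all barriers rest on electronic energies from B3LYP-D3(BJ)/def2-SVP. The barrier of this step is 17.1 kcal/mol in the gas phase, 19.2 kcal/mol in a conductor-like polarizable continuum model of toluene, a shift of +2.1 kcal/mol with the change of medium. Looking at all 141 counted steps of this class, the shift of the barrier has +2.0 kcal/mol as its median and +1.5 kcal/mol to +2.4 kcal/mol as the span of eight in ten; this step, itself counted, lies within that span. Where a further step of this class comes in, add 2.0 kcal/mol to the value in the gas phase, and the result estimates that step's barrier in the conductor-like model of toluene; that estimate has a margin of 0.5 kcal/mol, the farthest that the span runs from its median; the margin tells how well the one medium's barrier can stand in for the other's, nothing on the continuum model's accuracy. This step's barrier by the rule is 17.1 kcal/mol plus 2.0 kcal/mol, which is 19.1 kcal/mol; the calculation in the conductor-like model of toluene gives 19.2 kcal/mol, and that leaves 0.1 kcal/mol, inside the margin; with nothing added the gap would be 2.1 kcal/mol.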